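`C[Si:6](C)(C)[CH2:7][C:8](c1ccoc1)=[O:3]>>C[Si:6](C)(C)[O:3][C:8](c1ccoc1)=[CH2:7]`

`C[Si:6](C)(C)[CH2:7][C:8](C1CC1)=[O:3]>>C[Si:6](C)(C)[O:3][C:8](C1CC1)=[CH2:7]`

The pair shown is made of two reactions of a single class: each time, from left to right as drawn, a 1,3-shift of a silyl group from carbon to oxygen.

One group separates the two reactions: the ring on C8, which is a five-membered ring of four carbons and one oxygen in the 3-furyl member and a three-membered carbon ring in the cyclopropyl member. On the left-hand side of each reaction stands a ketone, with C8 as its carbonyl carbon, O3 as its oxygen, and C7 as a methylene carbon between C8 and the silicon Si6 of a trimethylsilyl group. On the right-hand side stands a silyl enol ether, in which Si6 is bonded to O3 and C7 is a methylene end doubly bonded to C8. In both members Si6-O3 forms and Si6-C7 breaks; C8-O3 drops to a single bond, and C7-C8 rises to a double bond. On both sides the changed group is bonded directly to C8, an atom whose bonds change, through a single ring carbon. The other ring atoms lie beyond that carbon, and in the 3-furyl member the ring oxygen stands three bonds from C8.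

The reaction energies compared are electronic ones, for the gas phase; the structures of reactants and products were optimised once, at B3LYP-D3(BJ)/def2-SVP, and both levels use them; lower means more negative or less positive, and a lower member is named only where the two differ by more than 1.0 kcal/mol; for both members the reaction energy is taken between the reactant and the product, each at its lowest located minimum, right-hand side less left-hand side. The 3-furyl member's reaction energy at M06-2X/def2-TZVP amounts to -11.9 kcal/mol, the cyclopropyl member's to -9.9 kcal/mol: a difference of 2.0 kcal/mol, and the 3-furyl member lies lower. The reaction energies at ωB97M-V/def2-TZVP are -8.9 kcal/mol (the 3-furyl member) and -7.4 kcal/mol (the cyclopropyl member); the two differ by 1.5 kcal/mol, with the 3-furyl member the lower. Run the cyclopropyl member's reaction forwards and the 3-furyl member's backwards, on paper: the energy of that exchange is the cyclopropyl member's reaction energy less the 3-furyl member's. The step from M06-2X/def2-TZVP to ωB97M-V/def2-TZVP changes the reaction energy of the 3-furyl member by +3.0 kcal/mol and that of the cyclopropyl member by +2.5 kcal/mol; the difference reads +2.0 kcal/mol at M06-2X/def2-TZVP and +1.5 kcal/mol at ωB97M-V/def2-TZVP and so changes by 0.5 kcal/mol. For this class the count runs over 196 pairs, which draw on 185 reactions: 0.3 kcal/mol is the median size of a difference's change, 3.0 kcal/mol that of a reaction energy's shift; in eight pairs out of ten the change is 0.6 kcal/mol or less; of 144 pairs with a lower member at M06-2X/def2-TZVP, that member is still the lower at ωB97M-V/def2-TZVP in 134, the other one in none, and the call is too close in 10; the pairs counted for the class include this pair. On a further pair from this class, no correction is applied: the difference at M06-2X/def2-TZVP is taken over at ωB97M-V/def2-TZVP, and eight times out of ten that misses by 0.6 kcal/mol or less; the ranking is kept in 134 of 144 ranked pairs; one reaction energy alone shifts by 3.0 kcal/mol in the median, at least double the 0.3 kcal/mol of a difference; agreement between the two settings is counted; the accuracy of either level is a separate matter. The rule, applied to this pair, misses by 0.5 kcal/mol, within the 0.6 kcal/mol allowed; the ranking is the same both times: the 3-furyl member lies lower at M06-2X/def2-TZVP and at ωB97M-V/def2-TZVP.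

How often such an estimate holds was counted on some computed cases of the class; for further cases it may hold less often.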